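`Cl[C:7]#[N+:3][O-:8].[CH2:2]=[S:4]`

The bonds to make are C7-S4 and O8-C2, and the drawing has them: `Cl[C:7]#[N+:3][O-:8].[CH2:2]=[S:4]>>Cl[C:7]1=[N:3][O:8][CH2:2][S:4]1`. As drawn, from left to right, this step is a 1,3-dipolar cycloaddition of a nitrile oxide to a thiocarbonyl group. The nitrile oxide has chlorine on C7, and C7 is triple-bonded to N3, which carries a formal plus charge; N3 is joined to O8, which carries a formal minus charge. The other molecule is thioformaldehyde: C2 carries two hydrogens and is double-bonded to S4, which has no substituent of its own. The new bond C7-S4 joins the chlorine-bearing carbon to sulfur, and the new bond O8-C2 joins oxygen to the methylene carbon. C7-N3 drops to a double bond, and S4-C2 drops to a single bond. The product is a neutral five-membered ring, running C7, N3, O8, C2, S4 and back to C7. The formal charges on N3 and O8 are gone. Only the level of the energy changes: the geometries are those of B3LYP-D3(BJ)/def2-SVP; the comparison is of electronic energies in the gas phase; a reaction energy is the difference between the separate, relaxed molecules of the two sides. At B3LYP/def2-SVP this step's reaction energy is -45.9 kcal/mol; at B3LYP-D3(BJ)/def2-SVP it is -50.8 kcal/mol: the reaction energy shifts by -4.9 kcal/mol. Within the class, over 71 counted steps, the median shift is -6.8 kcal/mol and eight of ten fall between -7.9 kcal/mol and -5.3 kcal/mol; among those counted, this step lies over that span. As to a further step of the class, the reaction energy at B3LYP-D3(BJ)/def2-SVP is estimated as the one at B3LYP/def2-SVP less 6.8 kcal/mol, allowing 1.5 kcal/mol, that span's farthest reach from its median; the margin is on the shift between the two levels alone, not on how accurate either level is. On this step: -45.9 kcal/mol less 6.8 kcal/mol gives -52.7 kcal/mol, against -50.8 kcal/mol at B3LYP-D3(BJ)/def2-SVP, 1.9 kcal/mol away, outside the margin. With the geometries unchanged, a better level, ωB97M-V/def2-TZVP, gives this step a reaction energy of -59.0 kcal/mol.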